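In `C/[C:6](=[N:8]\C1CC1)[N-:3][N+:1]#[C:7]C1CC1>>C[c:6]1[n:8](C2CC2)[c:7](C2CC2)[n:1][n:3]1` one bond has to be made, C7-N8, and none is drawn as broken. The product `C[c:6]1[n:3][n:1][c:7](C2CC2)[n:8]1C1CC1` carries a five-membered ring, with a methyl group and two cyclopropyl groups on its rim. The reactant is an open chain: C7 stands at its end, triply bonded to N1, while N8 sits at the other end of the chain and bears a cyclopropyl group of its own.

The second reaction, `C/[C:6](=[N:8]\C1CC1)[N-:3][N+:1]#[C:7]c1cccc([N+](=O)[O-])c1>>C[c:6]1[n:8](C2CC2)[c:7](-c2cccc([N+](=O)[O-])c2)[n:1][n:3]1`, differs in one group. The cyclopropyl group on C7 is replaced by a 3-nitrophenyl group, and every other group stays as it was. The change sits directly on an atom that gains a bond in this step. What does a new group on that carbon do to the barrier? Does it shift the position of the saddle point on the path, or the distance between the two atoms that are closing the ring? And where does each step end?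

For the energies that follow, unless something else is named, barriers are counted from the reactant at its lowest located minimum and given in electronic energy, in the gas phase, at ωB97M-V/def2-TZVP//B3LYP-D3(BJ)/def2-SVP. The barrier is the opening question, and here from the cyclopropyl member to the 3-nitrophenyl member the barrier in electronic energy above the reactant at its lowest located minimum at ωB97M-V/def2-TZVP//B3LYP-D3(BJ)/def2-SVP in the gas phase goes up by 1.1 kcal/mol, from 2.8 kcal/mol to 3.9 kcal/mol.

Now the saddle points themselves. Their position on the path is read from the bonds: bond orders are Wiberg bond orders in the IAO basis, at B3LYP-D3(BJ)/def2-SVP. In the calculation, the transition state is early in both members.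

The changed group stands at one end of the forming bond, C7-N8, the one bond to ask about here. How long is it at each saddle point? In the optimised structures, C7-N8 at the transition state of the cyclopropyl member, 2.47 Å, and that bond at the transition state of the 3-nitrophenyl member, 2.45 Å, are about the same.

The question left for the step as a whole is where it ends. For the two ring products, the reaction energy in electronic energy between the reactant and the product, each at its lowest located minimum at ωB97M-V/def2-TZVP//B3LYP-D3(BJ)/def2-SVP in the gas phase for the 3-nitrophenyl member, -64.8 kcal/mol, is lower than that for the cyclopropyl member, -63.2 kcal/mol.

Does the effect on the barrier depend on the method? The method behind the geometries has barriers of its own, and there the barrier in electronic energy above the reactant at its lowest located minimum at B3LYP-D3(BJ)/def2-SVP in the gas phase for the cyclopropyl member, 4.5 kcal/mol, and that for the 3-nitrophenyl member, 4.5 kcal/mol, are about the same.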